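Both paths start from the same two molecules, and I read those before anything else. One is `FC(F)(F)[C:1]([CH:7]=[C:6]=[O:3])=[O:2]`. Its C1 carries the trifluoromethyl group and the carbonyl oxygen O2, and C1 is joined through C7, which bears a hydrogen, to the ketene carbon C6, which ends in O3. The other is `Cl[C:9]#[CH:10]`: a triple bond between C9 and C10, with chlorine on C9 and hydrogen on C10.

Now the part that stays the same on either path. O2 and C6 are the two ends of the chain. Each end takes one carbon of the triple bond. A ring closes. The drawn product ring has six atoms. Inside the chain the bonds shift the same way: C1-C7 rises to a double bond, O2-C1 drops to a single bond, C7-C6 drops to a single bond. The triple bond between C9 and C10 ends as a double bond. I settle that and move on.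

So the fork is a matter of orientation. Which carbon of the triple bond goes to which end?

Path one is drawn as `FC(F)(F)[C:1]([CH:7]=[C:6]=[O:3])=[O:2].Cl[C:9]#[CH:10]>>FC(F)(F)[c:1]1[cH:7][c:6](=[O:3])[cH:10][c:9](Cl)[o:2]1`. Here O2-C9 forms and C6-C10 forms. The carbon with the chlorine ends up bonded to the ring oxygen, in `O=c1cc(Cl)oc(C(F)(F)F)c1`. This is the substituted carbon at acyl oxygen path.

Path two is drawn as `FC(F)(F)[C:1]([CH:7]=[C:6]=[O:3])=[O:2].Cl[C:9]#[CH:10]>>FC(F)(F)[c:1]1[cH:7][c:6](=[O:3])[c:9](Cl)[cH:10][o:2]1`. Here O2-C10 forms and C6-C9 forms. The carbon with the chlorine ends up bonded to C6, in `O=c1cc(C(F)(F)F)occ1Cl`. This is the substituted carbon at ketene carbon path.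

I have three open questions. How far apart are the reacting atoms at each transition state? How high is each barrier? Do the two new bonds of a path come on evenly?

Path one, then. Its optimised saddle point has O2-C9 at 2.34 Å and C6-C10 at 2.00 Å at the transition state of the substituted carbon at acyl oxygen path. I want progress as well as distance. Bond orders are Wiberg bond orders in the IAO basis, at B3LYP-D3(BJ)/def2-SVP. On average the two forming bonds stand at 23% of their change in bond order at the transition state of the substituted carbon at acyl oxygen path.

Path two, same procedure. The computed structure there has O2-C10 at 2.14 Å and C6-C9 at 2.19 Å at the transition state of the substituted carbon at ketene carbon path. On average the two forming bonds stand at 23% of their change in bond order.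

Where do these saddle points stand along their paths? The transition state is early in both paths.

Heights come next, and I fix the convention once: unless something else is named, an energy here is an electronic energy at ωB97M-V/def2-TZVP on geometries from B3LYP-D3(BJ)/def2-SVP in the gas phase, and a barrier is counted from the separated molecules. In the calculation, from the substituted carbon at acyl oxygen path to the substituted carbon at ketene carbon path the barrier in electronic energy above the separated molecules at ωB97M-V/def2-TZVP//B3LYP-D3(BJ)/def2-SVP in the gas phase goes up by 3.8 kcal/mol, from 21.2 kcal/mol to 25.0 kcal/mol. I can now place the verdict: the substituted carbon at acyl oxygen path is favoured over the substituted carbon at ketene carbon path, of the paths computed.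

What sets the two transition states apart? I take one question at a time. How far have the forming bonds come on average? The mean share of their change in bond order that the two forming bonds have made at the transition state of the substituted carbon at acyl oxygen path, 23%, and that at the transition state of the substituted carbon at ketene carbon path, 23%, are about the same.

How evenly do they come? The synchronicity at the transition state of the substituted carbon at acyl oxygen path, 0.47, is smaller than that at the transition state of the substituted carbon at ketene carbon path, 0.85.

Which bond is in front on path one? C6-C10 is further along than O2-C9 at the transition state of the substituted carbon at acyl oxygen path.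

Now the two products. For these, the reaction energy in electronic energy between the separate, relaxed molecules of the two sides at ωB97M-V/def2-TZVP//B3LYP-D3(BJ)/def2-SVP in the gas phase on the substituted carbon at ketene carbon path, -59.9 kcal/mol, is higher than that on the substituted carbon at acyl oxygen path, -61.4 kcal/mol.

And the barriers on the geometry's own level? The barrier in electronic energy above the separated molecules at B3LYP-D3(BJ)/def2-SVP in the gas phase on the substituted carbon at acyl oxygen path, 13.2 kcal/mol, is lower than that on the substituted carbon at ketene carbon path, 17.0 kcal/mol.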